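Which bonds have to be made and which broken, and between which labelled atoms, when the two molecules on the left of `C=C[N:4]=[N+:6]=[N-:7].C1COC(C[C:9]#[CH:5])O1>>C=C[n:4]1[n:6][n:7][cH:5][c:9]1CC1OCCO1` become the one molecule on the right?

The step drawn here, read from left to right, is a 1,3-dipolar cycloaddition of an azide to an alkyne.

Two bonds form, N4-C9 and N7-C5, and each joins a nitrogen of the azide to a carbon of the alkyne. No bond is drawn as breaking outright. N4-N6 drops to a single bond, and C9-C5, a triple bond in the alkyne, is a double bond in the product.

The molecule that supplies the nitrogens is vinyl azide: a chain of three nitrogens, N4, N6 and N7, with the vinyl group on N4, a positive formal charge on N6 and a negative formal charge on N7. The molecule that supplies the carbons is a terminal alkyne. Its C5 bears a hydrogen, and its C9 bears a methylene group that leads to the acetal carbon of a dioxolane, a ring of five atoms with two oxygens.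

The product is a single neutral molecule, a triazole, whose ring of five atoms consists of N4, N6, N7, C5 and C9. The formal charges on N6 and N7 are gone. The new N4-C9 bond places the vinyl group and the methylene group on adjacent ring atoms.

Throughout this class two molecules become one; each reaction energy is the difference between the separate, relaxed molecules of the two sides: what the product side has, less what the reactant side has; the level is B3LYP-D3(BJ)/def2-SVP in the gas phase, for geometries and harmonic frequencies too. This step's reaction energy: -75.0 kcal/mol in electronic energy, -69.9 kcal/mol with zero-point energy; the correction is +5.1 kcal/mol. The correction is a change in zero-point energy, the energy that every vibration keeps even at absolute zero: two molecules end as one, so free motion has turned into further vibrations, and the product side holds more zero-point energy. Class aside, over 22,029 computed steps in which two molecules become one, none larger than 28 non-hydrogen atoms, the median correction is +4.5 kcal/mol, four in five from +3.4 kcal/mol to +5.6 kcal/mol; for a similar step of a class not counted here: add 4.5 kcal/mol to its electronic reaction energy; margin 1.1 kcal/mol. That count is mostly of cycloadditions, though, and a whole class of any kind can lie outside its margin. Among 427 counted steps of this class the median correction is +4.9 kcal/mol; +4.3 kcal/mol to +5.3 kcal/mol holds four in five; this step lies inside that range. The reaction energy with zero-point energy of a further step of this class is estimated by its electronic reaction energy plus 4.9 kcal/mol, the margin being 0.6 kcal/mol, that range's farthest reach from its median; the margins told here describe the correction's spread, not the reaction energy's accuracy. For this step the count of molecules alone leads to -70.5 kcal/mol, the calculation to -69.9 kcal/mol: a gap of 0.6 kcal/mol, inside the count's margin of 1.1 kcal/mol. Worked with the class's median, -75.0 kcal/mol plus 4.9 kcal/mol comes to -70.1 kcal/mol, 0.2 kcal/mol from the computed -69.9 kcal/mol, inside the class's margin of 0.6 kcal/mol; on this step the class's rule is the closer of the two.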